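Look at these two lines and read them slowly: `NC(=O)[C@@H:6]1[O:12][CH2:9]1>>NC(=O)[CH2:6][O+:12]=[CH-:9]` and `[H]/[N:1]=[C:3](/[C:13](O)=[CH:5]\C)[NH2:2]>>C[CH:5]([C:13](O)=[C:3]=[NH:1])[NH2:2]`. Call them, in the order you see them, the first reaction and the second reaction. They share no molecule, and the drawings are unlike in several ways.

Start with the first reaction. What goes in? One molecule, `NC(=O)[C@@H:6]1[O:12][CH2:9]1`. It is an epoxide: a three-membered ring of two carbons and one oxygen, with a primary amide group on one of the ring carbons. The amide-bearing ring carbon is C6, the ring oxygen is O12, and the other ring carbon is C9, a methylene carbon; call one of its hydrogens H9. Which bonds change? Follow H9. C9-H9 breaks, and C6-H9 forms: the hydrogen moves from one ring carbon to its neighbour. The carbon-carbon bond of the ring is involved too: C6-C9 breaks, and with that the ring is open. The oxygen keeps both its carbons, and C9-O12 rises to a double bond. What is there at the end? You have `NC(=O)[CH2:6][O+:12]=[CH-:9]`, an open chain. In it C6 is now a methylene carbon between the amide group and O12. O12 is drawn with a positive formal charge, and C9 with a negative one and a single hydrogen. The amide group itself comes through untouched. At the saddle point three of the four named atoms form a ring, and a bond that changes lies outside it. How high is the barrier? You need to know what is being counted.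

Each barrier is counted from the minimum at the reactant end of the path; all stand at ωB97M-V/def2-TZVP on geometries from B3LYP-D3(BJ)/def2-SVP in the gas phase. Zero-point and thermal terms come from the frequencies at B3LYP-D3(BJ)/def2-SVP, at 298.15 K. From electronic energy to free energy, the first reaction's barrier in kcal/mol reads 79.2, 75.6 (zero-point energy added), 75.6 (enthalpy), 75.4 (free energy, harmonic, 1 atm), 75.4 (free energy, low modes after Grimme, 1 M).

Now the second reaction. What goes in is again one molecule, `[H]/[N:1]=[C:3](/[C:13](O)=[CH:5]\C)[NH2:2]`, an open chain. C3 is an amidine carbon: it holds the imine nitrogen N1 by a double bond and the amino group N2 by a single bond. Its third neighbour is C13, which bears a hydroxyl group and is joined by a double bond to C5. C5 carries a methyl group and one hydrogen. Which bonds change here? The amino group moves along the chain. C3-N2 breaks, and N2-C5 forms. The carbon skeleton adjusts around it: C13-C5 drops to a single bond, and C13-C3 rises to a double bond. What do you have at the end? You have `C[CH:5]([C:13](O)=[C:3]=[NH:1])[NH2:2]`. N2 is now bonded to C5, the carbon with the methyl group. The hydroxyl group is still on C13, and C3 stands between two double bonds, one to C13 and one to N1. N2 keeps both of its hydrogens throughout, and the drawings carry formal charges on neither side. At the saddle point four of the five named atoms form a ring, and again a bond that changes lies outside it, though this one, C3-N1, is drawn double on both sides and changes only in its computed order. How high is this barrier, told in the same five kinds of energy?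

From electronic energy to free energy, the second reaction's barrier in kcal/mol reads 77.3, 75.1 (zero-point energy added), 74.9 (enthalpy), 75.7 (free energy, harmonic, 1 atm), 75.4 (free energy, low modes after Grimme, 1 M).

Now put the two next to each other. As to what moves and how many molecules are involved, one or more of the bonds that form or break in the first reaction end at a hydrogen atom, in the second reaction none does; both start from one molecule and end as one. Read the rest off the drawings yourself. What travels in the first reaction is a hydrogen atom, passed between two neighbouring carbons. What travels in the second reaction is a whole amino group, passed from one end of a three-carbon chain to the other. The first reaction opens a ring and ends in a species drawn with two formal charges; the second reaction has a ring in neither drawing, and charges in neither. Each has a group that takes no part, the amide in one, the hydroxyl in the other. Each product is an isomer of what went in.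

What does zero-point energy do to the two barriers? In the calculation, adding zero-point energy moves the first reaction's barrier by -3.6 kcal/mol and the second reaction's by -2.2 kcal/mol: the first reaction's step is the lower by 1.4 kcal/mol. And the step from enthalpy to free energy? Going from enthalpy to free energy (harmonic, 1 atm) moves the second reaction's barrier by +0.8 kcal/mol and the first reaction's by -0.2 kcal/mol: the second reaction's step is the higher by 1.0 kcal/mol. How do the zero-point steps stand among other computed reactions of their own sort? For the hydrogen shift, -3.6 kcal/mol is the first reaction's zero-point step; the 2,900 computed reactions from one molecule with a hydrogen among the atoms whose bonds form or break have a median of -3.7 kcal/mol, with the first tenth at -5.5 kcal/mol and the last at -2.6 kcal/mol: it lies between the two tenths. For the amino shift, the second reaction's zero-point step, -2.2 kcal/mol, lies between the first and the last tenth of the 4,051 computed reactions from one molecule with no hydrogen among the atoms whose bonds form or break: median -1.8 kcal/mol, first and last tenth -3.3 kcal/mol and -0.8 kcal/mol. One bookkeeping point remains, the standard state. Moving the standard state from 1 atm to 1 M leaves both free-energy barriers as they are: in each reaction one species goes in and one saddle point comes out. Where does that leave the two barriers against each other? From one end of the ladder to the other, in electronic energy the first reaction's barrier is the higher by 1.9 kcal/mol; in free energy (low modes after Grimme, 1 M) the two are equal: the gap has closed. As to the zero-point step in this pair, the zero-point step is the lower where a hydrogen is among the atoms whose bonds form or break, as in 81 of 100 pairs of this kind.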